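`[H]/[O+:2]=[C-:3]\[CH:5](N=C)[C:4](=C)N`

Two bonds, C3-C4 to make and C4-C5 to break, can be read straight off this drawing: `[H]/[O+:2]=[C-:3]\[CH:5](N=C)[C:4](=C)N>>C=N/[CH:5]=[C:3](/[OH:2])[C:4](=C)N`. Sorted by what happens to the bonds, this step stands with steps that start from one molecule, from a public data set, recomputed alike, in which likewise a carbon-carbon bond forms, a carbon-carbon bond breaks, a carbon-carbon single bond becomes a double bond and a carbon-oxygen double bond becomes a single bond. Of a structure only the changing bonds, and which of them have an atom in common, decide on membership; 10 non-hydrogen atoms is the largest member's size. The starting material is an open-chain molecule built around C5, a carbon with one hydrogen and three other neighbours. One neighbour is the nitrogen of an imine that ends in a methylene group. Another is C4, which carries an amino group and a double bond to a methylene end. The third is C3, which has C5 on one side, a double bond to O2 on the other, and a formal minus charge. O2 bears a hydrogen and a formal plus charge, and the two charges cancel, leaving the molecule neutral as drawn. In the step, C4 changes partner: the C4-C5 bond breaks and the C3-C4 bond forms. In the same step, C3-C5 rises to a double bond and C3-O2 drops to a single bond. At the saddle point, three of the four labelled atoms form a ring, and the fourth lies outside it. The product is an uncharged enol: C3 now bears a hydroxyl group and C4, and a new double bond joins it to C5. The geometries come from B3LYP-D3(BJ)/def2-SVP; the barriers, electronic energies in the gas phase, count from the minimum at the reactant end of the path. From B3LYP/def2-SVP to B3LYP-D3(BJ)/def2-SVP this step's barrier goes from 20.0 kcal/mol to 20.6 kcal/mol: by +0.6 kcal/mol. Among the 62 steps of its class computed alike the median move is +0.1 kcal/mol; between -0.1 kcal/mol and +0.5 kcal/mol lie eight of ten: this step lies over the upper end of that span. In the median the class hardly moves, by +0.1 kcal/mol: what matters is the allowance; the barrier at B3LYP-D3(BJ)/def2-SVP of a next step computed alike is estimated by its barrier at B3LYP/def2-SVP with the class's median added, give or take 0.4 kcal/mol: the sum lay that near in eight of ten or more of the steps counted. Left as it stands, this step's 20.0 kcal/mol at B3LYP/def2-SVP lies 0.6 kcal/mol from its barrier at B3LYP-D3(BJ)/def2-SVP; the class's median added gives a sum of 20.1 kcal/mol, 0.5 kcal/mol away: outside the allowance. This step is one of the 62 steps counted.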